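Look at the starting molecule `C[NH:2][CH:3](C)[CH2:1][CH:6]=O` and simply read what sits where. N2 is a secondary amine nitrogen: it carries a methyl group, one hydrogen, and C3. C3 bears a methyl group of its own and is joined to the methylene carbon C1. C1 in turn is joined to C6, the aldehyde carbon with its oxygen. The products are `C[CH:3]=[CH2:1]` and `C[NH:2][CH:6]=O`. What must happen to get there? N2-C6 forms. C1-C6 breaks, and C3-N2 breaks. C3-C1 rises to a double bond. The reacting atoms N2, C3, C1 and C6 make up a ring of four atoms at the transition state.

What would you expect with only these drawings in hand? A forecaster who saw no number reasoned that the amine lone pair should attack the aldehyde carbon to begin with. It thought that the carbon so attacked would then expel C1, with the released electrons expected to become the new pi bond of the alkene. The forecaster argued that nitrogen could let go of C3 only once it had gained enough bonding to C6, so C1-C6 was expected to change before C3-N2. From this the forecaster pictured a path in two stages through one transition state: addition to the carbonyl group, then the fragmentation. The forecaster judged that a saddle point with one bond made, one partly broken and one still mostly intact should count as central. It reasoned that a four-centre process would carry an intrinsic penalty, so the barrier was expected to be high.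

Now walk the path from the reactant end. Two conventions before any number. For the energies, unless something else is named, an energy here is an electronic energy at B3LYP-D3(BJ)/def2-SVP in the gas phase, and a barrier is counted from the minimum at the reactant end of the path. For the bonding, by bond order is meant the Wiberg bond order in the IAO basis, by charge the IAO charge.

Where do the three bonds stand at a point near the start of the stretch? Keep your eye on the nitrogen and the aldehyde carbon: 25% into the stretch of the path in which the bonds change, the electronic energy at B3LYP-D3(BJ)/def2-SVP in the gas phase stands at 22.2 kcal/mol above the minimum at the reactant end of the path; N2-C6 is 1.83 Å long (bond order 0.42), C1-C6 is 1.59 Å long (0.91), C3-N2 is 1.52 Å long (0.94).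

Next, look at the two bonds that have to go, and at the energy. At the top of the path the calculation finds this situation: 60% into that stretch the energy stands at 55.1 kcal/mol; N2-C6 is 1.55 Å long (bond order 0.82), C1-C6 is 1.90 Å long (0.52), C3-N2 is 2.01 Å long (0.41). C3-N2 is thus further broken here than the forecaster expected when it pictured that bond as still mostly intact. Where on the stretch is the saddle point, then? The transition state lies at 60% of the stretch of the path in which the bonds change. On its position, the blind forecast that the transition state would be central holds: judged by how far the bond changes have come, the transition state is central.

Do the bonds change one after another? For the new bond and the carbon-carbon bond the computed path is clear: along the path C1-C6 lags behind N2-C6. As for the two breaking bonds, the blind forecast that C1-C6 would change before C3-N2 along the path has the numbers leaning against it: C1-C6 has the slightly lower bond order early on, but C3-N2 is ahead at the transition state, though not by enough on every measure for a firm call. And the shape of the path as a whole? The forecast that the path would run in two stages does not hold: along the path the bonds change in one stage.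

How high is the climb? The path's own top corresponds to a barrier of 55.1 kcal/mol in electronic energy above the minimum at the reactant end of the path at B3LYP-D3(BJ)/def2-SVP in the gas phase. A single-point energy on the same geometries yields a barrier of 58.9 kcal/mol in electronic energy above the minimum at the reactant end of the path at ωB97M-V/def2-TZVP//B3LYP-D3(BJ)/def2-SVP in the gas phase. The blind forecast of 58.0 kcal/mol for the barrier in electronic energy above the minimum at the reactant end of the path at B3LYP-D3(BJ)/def2-SVP in the gas phase came out 2.9 kcal/mol too high.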